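`N#CC[NH:2][CH3:5]`

Bonds to deal with: N2-H5 has to be made and C5-H5 has to be broken, in `N#CC[NH:2][CH3:5]>>N#CC[NH2+:2][CH2-:5]`. In this step a hydrogen-nitrogen bond forms and a carbon-hydrogen bond breaks; the steps of its class, steps that start from one molecule, taken from two public data sets and computed anew, all share this pattern of bonds between the same elements. The class takes in which changing bonds share an atom and leaves out all else in a structure; in size the members go up to 9 non-hydrogen atoms.

Note for later: the reactant is a neutral secondary amine, a chain of five non-hydrogen atoms. N2 carries its own hydrogen, the methyl carbon C5 and a cyanomethyl group, whose methylene carbon links N2 to the cyano group at the end of the chain. C5 is a plain methyl carbon: H5, two further hydrogens, and N2 as its one heavy-atom neighbour. H5 is the atom the two changing bonds have in common. N2 and C5 are bonded directly to each other, so H5 travels between neighbouring atoms. New in the product: N2 bears two hydrogens and a formal positive charge, with four bonds in all counting C5 and the cyanomethyl carbon. C5 bears two hydrogens and a formal negative charge, right next to N2. The two formal charges cancel, so the product is neutral overall.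

Gas phase, electronic energies, barriers from the minimum at the reactant end of the path; the geometries come from B3LYP-D3(BJ)/def2-SVP. 86.0 kcal/mol at M06-2X/def2-TZVP, 85.1 kcal/mol at ωB97M-V/def2-TZVP: this step's barrier moves by -0.9 kcal/mol between the two. Eight of ten of the 223 steps of its class computed alike show a move between -2.5 kcal/mol and 0.0 kcal/mol, with a median of -1.2 kcal/mol: this step lies inside that span. Here the allowance outweighs the class's median move, -1.2 kcal/mol; for a next step computed alike expect the barrier at ωB97M-V/def2-TZVP within 1.3 kcal/mol of its barrier at M06-2X/def2-TZVP plus the class's median: the sum lay that near in eight of ten or more of the steps counted. For this step the sum of 86.0 kcal/mol and the median is 84.8 kcal/mol; the barrier at ωB97M-V/def2-TZVP is 85.1 kcal/mol, 0.3 kcal/mol away, within the allowance; without the median the distance is 0.9 kcal/mol. This step is itself among the 223 steps counted.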